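Two bonds have to form in `CC(=O)[C:9]#[N+:7][O-:8].O=S(=O)(c1ccc(Cl)cc1)[C:4]#[N:5]>>CC(=O)[c:9]1[n:7][o:8][c:4](S(=O)(=O)c2ccc(Cl)cc2)[n:5]1`: C9-N5 and O8-C4. The drawing breaks no bond outright, yet the triple bonds C9-N7 and N5-C4 both end up inside a ring.

As drawn, from left to right, this step is a 1,3-dipolar cycloaddition of a nitrile oxide to a nitrile.

Partner A is `CC(=O)[C:9]#[N+:7][O-:8]`, which bears N7, O8 and C9, and partner B is `[N:5]#[C:4]S(=O)(=O)c1ccc(Cl)cc1`, which bears C4 and N5.

What sits on the reacting atoms? C9 carries the acetyl group, and C4 carries the sulfonyl group with its chlorophenyl ring. Both groups stay intact in the drawing. In partner A, N7 bears the formal positive charge and O8 the formal negative charge; the product shows neither. Walking round the new five-membered ring of the product gives C9, N7, O8, C4, N5 and back to C9.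

Does the path reach this ring in a single passage, or does an intermediate lie on the way? Along the path the bonds change in one stage.

How close have the reacting atoms come at the saddle point? The optimised structure has lengths of 2.05 Å for C9-N5 and 2.21 Å for O8-C4 at the transition state. The ring itself has a C9-N5 distance of 1.38 Å at the product end of the path and an O8-C4 distance of 1.34 Å.

How much of each new bond exists at that point, and where does the saddle point lie between the two ends of the path? By bond order is meant the Wiberg bond order in the IAO basis, by charge the IAO charge, at B3LYP-D3(BJ)/def2-SVP. C9-N5 stands at 26% of its change in bond order at the transition state, and O8-C4 stands at 19% of its change in bond order. The two forming bonds have made 22% of their change in bond order on average, and the saddle point is early.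

What has become of the bonds already present in the two partners? The structure there has C9-N7 with a bond order of 2.07 at the transition state and N5-C4 with a bond order of 2.60, with N7-O8 with a bond order of 1.41 in partner A.

Which partner gives up charge on the way to this point, if either does? In the calculation, partner A has given up 0.03 e of charge at the transition state, and partner B has taken up 0.03 e of charge at the transition state.

Now the energy: how high is the saddle point, and where does the step end? Unless something else is named, an energy here is an electronic energy at ωB97M-V/def2-TZVP on geometries from B3LYP-D3(BJ)/def2-SVP in the gas phase, and a barrier is counted from the complex of the two partners. In the calculation, the saddle point stands at a barrier of 16.7 kcal/mol in electronic energy above the complex of the two partners at ωB97M-V/def2-TZVP//B3LYP-D3(BJ)/def2-SVP in the gas phase. For the whole step, the computed figure is a reaction energy of -53.0 kcal/mol in electronic energy between the minima at the two ends of the path at ωB97M-V/def2-TZVP//B3LYP-D3(BJ)/def2-SVP in the gas phase.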